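In the step `N#Cc1ccc(/[CH:2]=[CH:4]/[CH2:5][SiH3:8])cc1>>N#Cc1ccc([C@H:2]([CH:4]=[CH2:5])[SiH3:8])cc1`, which bonds change between the labelled atoms, and how high is the barrier?

Start with what has to be made and broken: the new bond Si8-C2 forms, and Si8-C5 breaks. The step drawn here, read from left to right, is a 1,3-silyl shift of an allylsilane.

Now take the reactant piece by piece. A benzene ring is substituted para: a cyano group stands on one ring carbon, and a three-carbon chain stands on the ring carbon opposite. C2 is the chain carbon joined to the ring. It bears one hydrogen and is double-bonded to C4. C4 bears one hydrogen and is singly bonded to C5. The double bond between C2 and C4 is drawn trans, with the ring and C5 on opposite sides. C5 is a methylene carbon, and it holds the silyl group through Si8. Si8 carries three hydrogens, and all three stay on it across the arrow.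

C2, C4 and C5 are consecutive atoms, so the silyl group starts on one end of this three-carbon unit and finishes on the other. In the same step, C5-C4 rises to a double bond and C4-C2 drops to a single bond. No hydrogen changes its carbon, the ring bonds are untouched, and the cyano group stays on its ring carbon.

The reactant has no stereocentre. What is new in the product is a terminal vinyl group made of C4 and C5, and at C2 a carbon bearing four different groups: the ring, a hydrogen, the silyl group and that vinyl group. It is drawn with one defined configuration.

The geometries come from B3LYP-D3(BJ)/def2-SVP; the barriers, electronic energies in the gas phase, count from the reactant at its lowest located minimum. The barrier of this step: 47.0 kcal/mol at B3LYP-D3(BJ)/def2-SVP; 45.7 kcal/mol at B3LYP-D3(BJ)/def2-TZVP; the move, -1.3 kcal/mol. Among the 138 steps of its class computed alike the median move is -1.3 kcal/mol; between -1.6 kcal/mol and -0.9 kcal/mol lie eight of ten: this step lies inside that span. For a next step of this class computed alike: add the class's median to the barrier at B3LYP-D3(BJ)/def2-SVP and allow for 0.4 kcal/mol: in eight of ten or more of these steps the sum lay that near the barrier at B3LYP-D3(BJ)/def2-TZVP. For this step the sum is 45.7 kcal/mol and the barrier at B3LYP-D3(BJ)/def2-TZVP 45.7 kcal/mol: 0.0 kcal/mol apart, within the allowance; with nothing added the two barriers lie 1.3 kcal/mol apart; this step is one of the 138 steps counted.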